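`N[N:3]([CH:9]=O)[CH2:2][OH:6]`

On N3 of `N[N:3]([CH:9]=O)[CH2:2][OH:6]` sit three groups as drawn: an unlabelled amino group, a formyl group joined through C9, and a hydroxymethyl group joined through C2. The whole step is `N[N:3]([CH:9]=O)[CH2:2][OH:6]>>N[N:3]=[CH2:2].O=[CH:9][OH:6]`. By its class are meant the steps of two public data sets, computed anew, that share its pattern of bonds formed, broken and changed in order between the same elements.

The reactant is a single open-chain molecule with no formal charges. N3 is a formamide nitrogen, and the amino group on it adds a nitrogen-nitrogen single bond that is untouched in this step. C2 is a methylene carbon with two hydrogens, standing between N3 and the hydroxyl oxygen O6. C9 bears one hydrogen and a carbonyl oxygen with no label, and that carbon-oxygen double bond is drawn the same on both sides of the arrow. O6 carries its hydrogen in the reactant and in the product, so no hydrogen changes place as drawn.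

Four atoms are in play: C9, N3, C2 and O6. In the reactant they make a chain running from C9 through N3 and C2 to O6, and the two ends of that chain are the atoms that join. C9-O6 forms, N3-C9 breaks, C2-O6 breaks, and C2-N3 rises to a double bond, all in the same step. That makes two bonds broken, one formed and one changed in order. At the saddle point the reacting atoms form a ring of four atoms.

One molecule gives two. The first is the hydrazone of formaldehyde, `[CH2:2]=[N:3]N`, where N3 now bears the amino group and a double bond to C2. The second is formic acid, `O=[CH:9][OH:6]`, where C9 now bears the hydroxyl oxygen O6.

Both barriers are electronic energies in the gas phase, counted from the minimum at the reactant end of the path, on geometries from B3LYP-D3(BJ)/def2-SVP. This step's barrier is 62.5 kcal/mol at B3LYP/def2-SVP and 62.1 kcal/mol at B3LYP-D3(BJ)/def2-SVP: it moves by -0.4 kcal/mol. That move has a median of -0.3 kcal/mol in its class (143 steps computed alike) and runs from -1.0 kcal/mol to +0.3 kcal/mol in eight of ten: this step lies inside that span. The class's median move, -0.3 kcal/mol, is small: what counts on a next step of this class computed alike is the allowance: the barrier at B3LYP/def2-SVP with the median added came within 0.7 kcal/mol of the barrier at B3LYP-D3(BJ)/def2-SVP in eight of ten or more of these steps. For this step too the sum came within the allowance: 62.2 kcal/mol, 0.1 kcal/mol from its barrier at B3LYP-D3(BJ)/def2-SVP; with nothing added the two barriers lie 0.4 kcal/mol apart; this step is itself among the 143 steps counted.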